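Which bonds change in `COC(=O)C[N+:4](=[CH2:9])[O-:8].COC[C:7]#[CH:5]>>COC[C:7]1=[CH:5][CH2:9][N:4](CC(=O)OC)[O:8]1`, and how high is the barrier of this step?

Start with the bonds. Two new bonds have to be made, C9-C5 and O8-C7. C9-N4 drops to a single bond, and C5-C7 drops to a double bond. The two side groups come through as drawn.

Now look at each partner. On the left stands a nitrone: C9 is a methylene end, doubly bonded to N4. N4 has a formal positive charge and carries O8, which has a formal negative charge, and a third substituent, a methylene that leads to the methyl ester group. The atoms C9, N4 and O8 make a chain whose two ends, C9 and O8, each take a new bond. On the right stands a terminal alkyne: C5 carries the one hydrogen, C7 carries the methoxymethyl group, and a triple bond joins them.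

Which end meets which? The product as drawn answers that: C9 is joined to C5, the carbon with the hydrogen, and O8 is joined to C7, the carbon with the methoxymethyl group. Follow the product round from O8 through N4, C9, C5 and C7 and back to O8: this is a five-membered ring, with C5-C7 as its one double bond. C9 is now a ring methylene, N4 still bears the ester side chain, and the formal charges on N4 and O8 are gone from the drawing.

Both new bonds belong to the same step. At the saddle point the reacting atoms form a ring of five atoms. How high does that saddle point lie?

Each number in a solvent rests on single points at the gas-phase geometries, in electronic energy at B3LYP-D3(BJ)/def2-SVP, and is set against the gas phase; the barrier is counted from the complex of the two partners; up to 0.5 kcal/mol counts as about the same. For this step the calculation finds a barrier of 11.8 kcal/mol in the gas phase. In acetonitrile the conductor-like model raises the barrier by 1.0 kcal/mol and SMD raises it by 0.9 kcal/mol. The ester group stands outside the reacting atoms as drawn, joined to N4 through a methylene. In toluene the conductor-like model raises the barrier by 0.6 kcal/mol and SMD raises it by 0.4 kcal/mol: the second counts as about the same as in the gas phase. In the conductor-like model the barrier comes out about the same in acetonitrile and in toluene: 0.4 kcal/mol apart. By charge is meant the IAO charge. The labelled atoms are the nitrone atoms C9, N4 and O8 and the alkyne carbons C5 and C7: at them C9-C5 and O8-C7 form, C9-N4 drops to a single bond, C5-C7 drops to a double bond, and N4-O8 is drawn single on both sides. Signs aside, the labelled atoms bear 0.25 e less charge at the transition state than at the reactant end of the path. Take 100 steps computed alike whose labelled atoms bear over 0.10 e less charge, signs aside, at the transition state: acetonitrile in the conductor-like model lowers the barrier in 31 of them, leaves it about the same in 37 and raises it in 32; this step is among the 32 with the higher barrier; in SMD acetonitrile raises this step's barrier.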